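`CC(C)[C:2]#[N+:4][O-:1].CO[C:8]#[CH:5]>>CO[c:8]1[c:2](C(C)C)[n:4][o:1][cH:5]1`

`C[Si](C)(C)[C:2]#[N+:4][O-:1].CO[C:8]#[CH:5]>>CO[c:8]1[c:2]([Si](C)(C)C)[n:4][o:1][cH:5]1`

The two reactions drawn here belong to one class: read from left to right, each is a 1,3-dipolar cycloaddition of a nitrile oxide to an alkyne.

Same in the isopropyl member and the trimethylsilyl member: the alkyne `[CH:5]#[C:8]OC`, with a methoxy group on C8 and a hydrogen on C5, and the nitrile oxide unit, a chain of C2, N4 and O1 with a formal plus charge on N4 and a formal minus charge on O1. The bond work is the same too. C2-C8 forms and O1-C5 forms, so the two ends of the nitrile oxide unit close onto the two alkyne carbons. Nothing breaks as drawn. C2-N4 is drawn triple in the reactant and double in the ring, and C8-C5 is likewise drawn triple, then double. The one change is the group on C2: an isopropyl group in the isopropyl member, `CC(C)[C:2]#[N+:4][O-:1]`, and a trimethylsilyl group, attached through silicon, in the trimethylsilyl member, `C[Si](C)(C)[C:2]#[N+:4][O-:1]`. That group sits directly on a reacting atom, one that forms a new bond. The products, `CO[c:8]1[cH:5][o:1][n:4][c:2]1C(C)C` and `CO[c:8]1[cH:5][o:1][n:4][c:2]1[Si](C)(C)C`, are isoxazoles: five-membered rings running O1, N4, C2, C8, C5 and back to O1. Each keeps the methoxy group on C8, the hydrogen on C5 and its own group on C2.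

The level B3LYP-D3(BJ)/def2-SVP and the gas phase apply to every barrier here; no structure is optimised anew for the other kind of energy: geometries and harmonic frequencies are those of B3LYP-D3(BJ)/def2-SVP; the zero of both barriers is the separated molecules; two barriers that lie 1.0 kcal/mol or less apart count as too close to call; to get the zero-point-corrected energy, the harmonic vibrations' zero-point energy is added to the electronic energy.

In electronic energy one finds a barrier of 9.8 kcal/mol for the isopropyl member and of 14.2 kcal/mol for the trimethylsilyl member; between the two lies a gap of 4.4 kcal/mol, the isopropyl member being the lower.

In the zero-point-corrected energy, the isopropyl member has a barrier of 10.4 kcal/mol and the trimethylsilyl member one of 14.7 kcal/mol: the two lie 4.3 kcal/mol apart, and the isopropyl member has the lower barrier.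

The barriers move by +0.6 kcal/mol for the isopropyl member and by +0.5 kcal/mol for the trimethylsilyl member between electronic energy and the zero-point-corrected energy; the trimethylsilyl member's barrier less the isopropyl member's makes a gap of +4.4 kcal/mol before the change and of +4.3 kcal/mol after, a move of 0.1 kcal/mol.

For the 101 pairs counted in this class, which 82 reactions make up, 0.6 kcal/mol is the median size of a barrier's move and 0.2 kcal/mol that of a gap's; eight of ten gaps move by 0.4 kcal/mol or less; where the gap is called in electronic energy, in 51 pairs, the order holds in the zero-point-corrected energy in 49, turns in none and is too close to call in 2; the count takes in this pair too.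

Turning to a further pair of the class, the gap in the zero-point-corrected energy is estimated as the gap in electronic energy, plus or minus 0.4 kcal/mol in eight cases of ten; against a gap's 0.2 kcal/mol, a barrier's own median move is 0.6 kcal/mol: twice as much or more; what is counted is what the change of the kind of energy does to a pair's gap, not the error of the harmonic treatment.

This pair's own move of the gap, 0.1 kcal/mol, lies within the 0.4 kcal/mol that covers eight cases of ten; and the order stands: the lower barrier is the isopropyl member's in electronic energy and in the zero-point-corrected energy.

How often such an estimate holds was counted on some computed cases of the class; for further cases it may hold less often.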